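`[CH:5]#[N+:8][NH-:4].C[Si](C)(C)O[CH:9]=[CH2:1]`

I start with the ring. Five atoms take part: C1, C9, N4, N8, C5. At the saddle point these reacting atoms form a ring of five.

Where do they come from? Three of them belong to `[CH:5]#[N+:8][NH-:4]`. There C5 carries one hydrogen and is drawn with a triple bond to N8. N8 has the formal positive charge. N4, with its one hydrogen, has the formal negative charge. The other two atoms belong to `C[Si](C)(C)O[CH:9]=[CH2:1]`. C1 is the methylene end of the double bond. C9 is the end that bears the oxygen, and the oxygen bears the trimethylsilyl group.

Now I join the ends. C5-C1 forms. N4-C9 forms. That makes two new bonds, and both ends of each partner are used. What is left of the old bonds? C1-C9 drops to a single bond. C5-N8 is drawn triple on the left and double on the right. The formal charges on N8 and N4 are gone in the product.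

I check the product, `C[Si](C)(C)O[C@@H:9]1[NH:4][N:8]=[CH:5][CH2:1]1`. It holds a ring of five members. C9 carries the silyloxy group and sits between N4 and C1. Good. The bookkeeping is done.

The whole change is written as `[CH:5]#[N+:8][NH-:4].C[Si](C)(C)O[CH:9]=[CH2:1]>>C[Si](C)(C)O[C@@H:9]1[NH:4][N:8]=[CH:5][CH2:1]1`.

Now the energy. How high is the saddle point above the two separate molecules? And how does that number differ from one level to another? I need a convention before any number. So I fix it: barriers are counted from the separated molecules; unless something else is named they are given in electronic energy, in the gas phase, at B3LYP-D3(BJ)/def2-SVP.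

The geometry's own level comes first, and there I find a 3.7 kcal/mol barrier in electronic energy above the separated molecules at B3LYP-D3(BJ)/def2-SVP in the gas phase. The saddle point and the minima were optimised at this level. Every other level is a single point on those structures.

I take the other levels one by one. The next one yields a 6.1 kcal/mol barrier in electronic energy above the separated molecules at M06-2X/6-31G(d)//B3LYP-D3(BJ)/def2-SVP in the gas phase. As for the shift, set against B3LYP-D3(BJ)/def2-SVP, M06-2X/6-31G(d)//B3LYP-D3(BJ)/def2-SVP raises the barrier, counted from the separated molecules, by 2.4 kcal/mol, both in electronic energy in the gas phase.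

Then a further one, with a 7.1 kcal/mol barrier in electronic energy above the separated molecules at ωB97X-D/6-311+G(d,p)//B3LYP-D3(BJ)/def2-SVP in the gas phase. Here, set against B3LYP-D3(BJ)/def2-SVP, ωB97X-D/6-311+G(d,p)//B3LYP-D3(BJ)/def2-SVP raises the barrier, counted from the separated molecules, by 3.4 kcal/mol, both in electronic energy in the gas phase.

One level remains, and it returns a 9.0 kcal/mol barrier in electronic energy above the separated molecules at ωB97X-D/def2-TZVP//B3LYP-D3(BJ)/def2-SVP in the gas phase. For it, set against B3LYP-D3(BJ)/def2-SVP, ωB97X-D/def2-TZVP//B3LYP-D3(BJ)/def2-SVP raises the barrier, counted from the separated molecules, by 5.3 kcal/mol, both in electronic energy in the gas phase.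

What about the other side of the step? The energy of reaction at the geometry's own level is a reaction energy in electronic energy between the separate, relaxed molecules of the two sides at B3LYP-D3(BJ)/def2-SVP in the gas phase that comes to -66.5 kcal/mol. The single points, in the same order, begin with a reaction energy in electronic energy between the separate, relaxed molecules of the two sides at M06-2X/6-31G(d)//B3LYP-D3(BJ)/def2-SVP in the gas phase that comes to -76.8 kcal/mol. Next stands a reaction energy in electronic energy between the separate, relaxed molecules of the two sides at ωB97X-D/6-311+G(d,p)//B3LYP-D3(BJ)/def2-SVP in the gas phase that comes to -71.5 kcal/mol. The list closes with a reaction energy in electronic energy between the separate, relaxed molecules of the two sides at ωB97X-D/def2-TZVP//B3LYP-D3(BJ)/def2-SVP in the gas phase that comes to -68.7 kcal/mol.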